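`N#C[C:2]1(C#N)[CH2:1][N:3]1c1ccc(-c2ccccc2F)cc1`

Which bonds have to be made and broken between C1, C2 and N3 in `N#C[C:2]1(C#N)[CH2:1][N:3]1c1ccc(-c2ccccc2F)cc1>>N#C[C-:2](C#N)[N+:3](c1ccc(-c2ccccc2F)cc1)=[CH2:1]`? The step drawn here, read from left to right, is a ring opening of an aziridine to an azomethine ylide.

Start on the left: what is the reactant? It is a three-membered ring of C1, C2 and N3, with the nitrogen as its one heteroatom. C1 is a methylene carbon, bearing two hydrogens beside its two ring bonds. C2 has no hydrogen: beyond its two ring bonds it carries two cyano groups. N3 has its two ring bonds and, as its third substituent, a benzene ring. That benzene ring carries, para to the nitrogen, a second benzene ring, and the second ring has a fluorine ortho to the link between the two rings. Every atom of these two aryl rings keeps its bonds as drawn.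

Now the bonds themselves. What breaks? C2-C1 breaks, and it is the one bond lost in this step. What forms? No bond appears between atoms that were apart in the reactant. N3-C1 rises to a double bond. The third ring bond, from the nitrogen to the carbon with the cyano groups, stays a single bond as drawn.

What does the right side have that is new? The three-membered ring is gone, and C1, N3 and C2 make up an open chain. N3 now bears a formal positive charge, and C2 bears a formal negative charge beside its two cyano groups; the molecule as a whole stays neutral.

Gas phase, electronic energies, barriers from the reactant at its lowest located minimum; the geometries come from B3LYP-D3(BJ)/def2-SVP. The barrier of this step: 24.3 kcal/mol at B3LYP-D3(BJ)/def2-SVP; 24.9 kcal/mol at B3LYP-D3(BJ)/def2-TZVP; the move, +0.6 kcal/mol. The 57 steps of its class computed alike show +0.6 kcal/mol in the median for that change, eight of ten between 0.0 kcal/mol and +0.6 kcal/mol: this step lies at the upper edge of that span. Add the class's median to a barrier at B3LYP-D3(BJ)/def2-SVP: in eight of ten or more of these steps the sum lay within 0.6 kcal/mol of the barrier at B3LYP-D3(BJ)/def2-TZVP; on a next step of the class allow for as much. On this step itself 24.3 kcal/mol with the median added gives 24.9 kcal/mol, 0.0 kcal/mol from the 24.9 kcal/mol at B3LYP-D3(BJ)/def2-TZVP: within that allowance. B3LYP-D3(BJ)/def2-TZVP puts this step's barrier too low: on the same geometries ωB97M-V/def2-TZVP gives 32.4 kcal/mol.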